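`CC(=O)[CH:2]=[N+:7]=[N-:4].C[C:9]#[C:5]CO`

Two bonds have to be made in this step, C2-C5 and N4-C9, and none has to be broken outright: `CC(=O)[CH:2]=[N+:7]=[N-:4].C[C:9]#[C:5]CO>>CC(=O)[C@@H:2]1[N:7]=[N:4][C:9](C)=[C:5]1CO`. The step drawn here, read from left to right, is a 1,3-dipolar cycloaddition of a diazo compound to an alkyne. On the left stands the diazo compound `CC(=O)[CH:2]=[N+:7]=[N-:4]`. Its carbon C2 carries a hydrogen and an acetyl group and is drawn with a double bond to N7; N7 bears the formal positive charge, and the terminal atom N4 bears the formal negative charge. The other partner is the alkyne `C[C:9]#[C:5]CO`, whose triple bond C5-C9 has a methyl group on C9 and a hydroxymethyl group on C5. C2 joins C5 and N4 joins C9, so a ring closes. The drawing on the right, `CC(=O)[C@@H:2]1[N:7]=[N:4][C:9](C)=[C:5]1CO`, has a ring of five atoms: C2, N7, N4, C9 and C5. In it C2-N7 drops to a single bond, and C5-C9 is drawn as a double bond. N7-N4 is drawn double on both sides of the arrow. The formal charges on N7 and N4 are gone from the drawing on the right, and C2 now holds four single bonds.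

The drawing leaves open how high the path climbs and where along it the transition state lies. Unless the sentence names something else, read every energy as electronic energy at B3LYP-D3(BJ)/def2-SVP in the gas phase and every barrier as measured from the complex of the two partners. By bond order is meant the Wiberg bond order in the IAO basis. The atoms to look at near the start of the stretch are C2 and C5, and N4 and C9. The point at 1% of the stretch of the path in which the bonds change has an electronic energy at B3LYP-D3(BJ)/def2-SVP in the gas phase of 15.0 kcal/mol above the complex of the two partners, with 2.58 Å for C2-C5 (bond order 0.05), 2.58 Å for N4-C9 (0.05). Where does the transition state lie? The transition state comes at 33% of the stretch of the path in which the bonds change. How high does it stand? The climb to it comes out as a 24.0 kcal/mol barrier at B3LYP-D3(BJ)/def2-SVP in the gas phase, in electronic energy, above the complex of the two partners, with a 25.1 kcal/mol barrier at ωB97M-V/def2-TZVP//B3LYP-D3(BJ)/def2-SVP in the gas phase, in electronic energy, above the complex of the two partners beside it. How far have the two forming bonds come at this transition state? The two forming bonds have made 28% of their change in bond order at the transition state, on average: by that measure (under 40% early, over 60% late) it is early; where it lies on the way, in per cent of the stretch, is another measure. The path has a single stage. The next look goes to C2-C5 and N4-C9 on the product side of the transition state. The point at 52% of the stretch of the path in which the bonds change has an electronic energy at B3LYP-D3(BJ)/def2-SVP in the gas phase of 18.3 kcal/mol above the complex of the two partners, with 2.01 Å for C2-C5 (bond order 0.56), 2.05 Å for N4-C9 (0.53). At 52% of that stretch the path is not yet at its end: the energy there lies 54.8 kcal/mol above the minimum at the product end of the path. The step comes out with a -36.5 kcal/mol reaction energy at B3LYP-D3(BJ)/def2-SVP in the gas phase, in electronic energy, between the minima at the two ends of the path.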